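A: In `CN1[CH2:6][C:9](c2ccc(Cl)cc2)=[C:5](C)[CH2:7]1>>Cn1[cH:6][c:9](-c2ccc(Cl)cc2)[c:5](C)[cH:7]1.[H][H]` one bond has to be made and two broken: H6-H7 forms, and H6-C6 and C7-H7 break. The step drawn here, read from left to right, is a loss of dihydrogen from a five-membered ring (a 1,4-elimination across the ring).

B: Which atoms carry those two hydrogens?

A: H6 is bonded to C6 and H7 to C7. These are the two ring carbons joined to the nitrogen, which bears a methyl group. Between them lie C9, with the chlorophenyl group, and C5, with a second methyl group.

B: What happens to the carbon framework of the ring?

A: C9-C5 drops to a single bond, and C6-C9 and C5-C7 gain double-bond character.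

B: Where do the structures of this path come from?

A: The saddle point and the minima on both sides were optimised at B3LYP-D3(BJ)/def2-SVP in gas phase. The other two levels, M06-2X/6-31G(d) and ωB97X-D/def2-TZVP, are single points on those geometries.

B: Then three questions are open. How high is the barrier of this step? How far does that number differ from level to level? What reaction energy does each level give?

A: Barriers are counted from the reactant at its lowest located minimum; unless something else is named they are given in electronic energy, in the gas phase, at B3LYP-D3(BJ)/def2-SVP.

B: Let us take the shifts ahead of the barriers. What does the move to M06-2X/6-31G(d) do?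

A: Going from B3LYP-D3(BJ)/def2-SVP to M06-2X/6-31G(d)//B3LYP-D3(BJ)/def2-SVP, in electronic energy in the gas phase, raises the barrier, counted from the reactant at its lowest located minimum, by 4.6 kcal/mol.

B: And the move to ωB97X-D/def2-TZVP?

A: Going from B3LYP-D3(BJ)/def2-SVP to ωB97X-D/def2-TZVP//B3LYP-D3(BJ)/def2-SVP, in electronic energy in the gas phase, raises the barrier, counted from the reactant at its lowest located minimum, by 3.8 kcal/mol.

B: Those are differences. What are the barriers themselves?

A: With the saddle point and the minima on both sides kept as optimised at B3LYP-D3(BJ)/def2-SVP, the barrier in electronic energy above the reactant at its lowest located minimum in the gas phase comes to 45.7 kcal/mol at B3LYP-D3(BJ)/def2-SVP, 50.3 kcal/mol at M06-2X/6-31G(d) and 49.4 kcal/mol at ωB97X-D/def2-TZVP.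

B: Now the two ends of the step: the ring with its two hydrogens on one side, the new ring and dihydrogen on the other. What energy lies between them?

A: The calculation gives a 6.0 kcal/mol reaction energy in electronic energy between the separate, relaxed molecules of the two sides at B3LYP-D3(BJ)/def2-SVP in the gas phase.

B: And the two single points, in the same order?

A: Next comes an 8.9 kcal/mol reaction energy in electronic energy between the separate, relaxed molecules of the two sides at M06-2X/6-31G(d)//B3LYP-D3(BJ)/def2-SVP in the gas phase. Then comes an 8.1 kcal/mol reaction energy in electronic energy between the separate, relaxed molecules of the two sides at ωB97X-D/def2-TZVP//B3LYP-D3(BJ)/def2-SVP in the gas phase.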